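The step is `[Pd:4]<-1([Br:2])(<-[C:1]2N(C=CN2C(C)C)C(C)C)(<-[CH2:5]=[CH2:3]1)[c:6]1cccc(c1)NC(=O)/C(=N/NC(c1ccncc1)=O)C>>[Pd:4]1<-2([Br:2])(<-[c:6]3([CH2:5][CH2:3]1)[cH]2ccc(c3)NC(/C(=N/NC(c1ccncc1)=O)C)=O)<-[C:1]1N(C=CN1C(C)C)C(C)C`. Take the start at its far end, the pyridine ring. A carbonyl group sits on that ring, and its nitrogen is bonded to another nitrogen, which is joined by a double bond to a carbon bearing a methyl group. The same carbon carries an amide carbonyl, whose nitrogen sits on a benzene ring. One carbon of this ring, C6, is bonded to Pd4, and here the walk reaches the metal. The neural network potential OrbMol v2 produced both energies and geometries. The ligands of Pd4 at the start include a diisopropyl imidazolylidene carbene and bromide. The last partner on the metal is the alkene C3-C5, held side-on. What happens here is the shift of an aryl carbon from palladium to a bound alkene. As drawn, C6-C5 forms, Pd4-C5 breaks, Pd4-C6 loosens and C3-C5 drops from a double to a single bond. In the end structure, C3 and C5 form a chain from Pd4 to the ring.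

The drawing leaves several matters open. Must the alkene turn before C6 can reach it? The alkene starts in the plane of the other ligands, so no turn from an upright form is in the barrier. Which atoms pair off across Pd4 along the way? On Pd4, C6 lies opposite Br2 at the start and C3 opposite C1 at the end, and no rearranged form was examined. Where does the moved ring finish? The ring that moved stays on Pd4 at the end, side-on through C6 and its neighbour.

How far has the new link formed at the top of the path? C6-C5 reads 1.92 Å in the transition state, against 2.73 Å in the first minimum and 1.52 Å in the second minimum. What happens to the old links on the metal? Pd4-C6 runs from 2.02 Å in the first minimum to 2.12 Å at the saddle point. In the first minimum Pd4-C5 is 2.31 Å, at the transition state 2.31 Å, in the second minimum 2.69 Å. What becomes of the alkene link itself? C3-C5 stands at 1.43 Å in the transition state, against 1.35 Å in the first minimum and 1.53 Å in the second minimum. At the saddle point Pd4-C3 is 2.07 Å, in the second minimum 2.03 Å. And the ligands that stay put? At the transition state Pd4-C1 comes to 2.07 Å; it is 1.99 Å in the first minimum and 2.12 Å in the second minimum. Pd4-Br2 goes from 2.54 Å in the first minimum to 2.47 Å at the transition state and to 2.45 Å in the second minimum.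

OrbMol v2 imitates ωB97M-V/def2-TZVPD; a small network taught at this level on like steps corrected its electronic energies. The energies now follow for the same three points. The zero is the first minimum, with gas-phase electronic energy, except where stated. The forward path meets a 17.7 kcal/mol barrier in electronic energy. A single starting conformer stands behind the barrier. The same climb carries 19.5 kcal/mol as the free energy of activation at 298 K and one atmosphere (low modes after Grimme). Thermal terms were taken from the uncorrected potential. The step ends 4.7 kcal/mol below its start in electronic energy. The end structure faces a barrier that comes to 22.4 kcal/mol in electronic energy for the way back. In free energy at 298 K, the end minus the start is -3.5 kcal/mol. Just this step of the cycle was computed.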